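Read as drawn, `CC(C)/[CH:2]=[S+:8]/[O-:4]` presents three atoms in a row. C2 bears an isopropyl group and one hydrogen and is doubly bonded to S8, and S8 is singly bonded to O4, with a formal positive charge on S8 and a formal negative charge on O4. The partner `C[C:7](C)=[CH:1]CC#N` offers a double bond between C1 and C7. C7 bears two methyl groups, while C1 bears one hydrogen and a cyanomethyl group. The two ends of the first molecule meet the two ends of this double bond, so a ring of five atoms closes, and C2-S8 and C1-C7 each drop to a single bond.

The fork lies in which alkene carbon goes to which end. On the exo and endo cyanomethyl-bearing carbon at carbon paths, C2-C1 and O4-C7 form, and the carbon with the two methyl groups ends up on O4. These paths give `CC(C)[C@@H:2]1[S:8][O:4][C:7](C)(C)[C@H:1]1CC#N` and `CC(C)[C@H:2]1[S:8][O:4][C:7](C)(C)[C@H:1]1CC#N`. On the exo and endo cyanomethyl-bearing carbon at oxygen paths, C2-C7 and O4-C1 form, and the carbon with the cyanomethyl group ends up on O4. These paths give `CC(C)[C@@H]1SO[C@@H](CC#N)C1(C)C` and `CC(C)[C@@H]1SO[C@H](CC#N)C1(C)C`.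

The forecaster reasoned that positive character would sit best on C7 and that O4 should therefore take that carbon. The forecaster argued that C1 would be a less encumbered partner for C2 than C7 would be. The forecaster thought that the cyanomethyl arm would slightly drain C1 and make it the better match for C2. The forecaster expected that both paths with the cyanomethyl-bearing carbon at carbon would lie well below the two with it at oxygen. Within each pair, an endo arrangement should gain nothing from the saturated arm and should only cost contact. An exo approach would then lie below the endo one in both pairs.

Energies are given in electronic energy at ωB97M-V/def2-TZVP//B3LYP-D3(BJ)/def2-SVP in the gas phase, unless something else is named, and a barrier is counted from the separated molecules. The blind forecast that the barriers would rise in the order the exo cyanomethyl-bearing carbon at carbon path, the endo cyanomethyl-bearing carbon at carbon path, the exo cyanomethyl-bearing carbon at oxygen path and the endo cyanomethyl-bearing carbon at oxygen path holds as far as the calculation tells them apart: in rising order of the barrier in electronic energy above the separated molecules at ωB97M-V/def2-TZVP//B3LYP-D3(BJ)/def2-SVP in the gas phase: the exo cyanomethyl-bearing carbon at carbon path, 16.5 kcal/mol, and the endo cyanomethyl-bearing carbon at carbon path, 16.9 kcal/mol, about the same; the endo cyanomethyl-bearing carbon at oxygen path, 20.1 kcal/mol, and the exo cyanomethyl-bearing carbon at oxygen path, 20.2 kcal/mol, about the same.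

What do the four saddle points look like? The bond orders are of Wiberg's kind, in the IAO basis and the charges are IAO charges, at B3LYP-D3(BJ)/def2-SVP. The shape is shared in one respect: at every transition state C2, S8, O4, C1 and C7 form a ring of five atoms. For the pair that joins C2 to C1, the calculation has lengths of 2.22 Å for C2-C1 and 2.30 Å for O4-C7 at the transition state of the exo cyanomethyl-bearing carbon at carbon path, beside lengths of 2.24 Å for C2-C1 and 2.26 Å for O4-C7 at the transition state of the endo cyanomethyl-bearing carbon at carbon path. For the pair that joins C2 to C7, the optimised structures carry lengths of 2.23 Å for C2-C7 and 2.09 Å for O4-C1 at the transition state of the exo cyanomethyl-bearing carbon at oxygen path, beside lengths of 2.24 Å for C2-C7 and 2.12 Å for O4-C1 at the transition state of the endo cyanomethyl-bearing carbon at oxygen path. The transition state is early in all four paths.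

Now the barriers, pair by pair. Within the pair that joins C2 to C1, the barrier in electronic energy above the separated molecules at ωB97M-V/def2-TZVP//B3LYP-D3(BJ)/def2-SVP in the gas phase of the exo cyanomethyl-bearing carbon at carbon path and that of the endo cyanomethyl-bearing carbon at carbon path lie 0.4 kcal/mol apart, which counts as about the same. The exo cyanomethyl-bearing carbon at carbon path and the endo cyanomethyl-bearing carbon at carbon path lie too close to name a winner. Across the fork, on the exo side, the barrier in electronic energy above the separated molecules at ωB97M-V/def2-TZVP//B3LYP-D3(BJ)/def2-SVP in the gas phase of the exo cyanomethyl-bearing carbon at oxygen path lies 3.7 kcal/mol above that of the exo cyanomethyl-bearing carbon at carbon path. Turning to the endo member of the oxygen pair, the barrier in electronic energy above the separated molecules at ωB97M-V/def2-TZVP//B3LYP-D3(BJ)/def2-SVP in the gas phase of the endo cyanomethyl-bearing carbon at oxygen path lies 3.6 kcal/mol above that of the exo cyanomethyl-bearing carbon at carbon path.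

The atom O4 is the next place to look, as it ends up bonded to a different carbon in each pair. In rising order of the charge on O4 at the transition state: the endo cyanomethyl-bearing carbon at carbon path, -0.75 e, and the exo cyanomethyl-bearing carbon at carbon path, -0.75 e, about the same; the endo cyanomethyl-bearing carbon at oxygen path, -0.71 e, and the exo cyanomethyl-bearing carbon at oxygen path, -0.70 e, about the same. Does the charge on O4 at the transition state go along with the barrier here?

Among the four paths, in every pair that differs in both, the lower barrier in electronic energy above the separated molecules at ωB97M-V/def2-TZVP//B3LYP-D3(BJ)/def2-SVP in the gas phase goes with the more negative charge on O4 at the transition state.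

Now the products of the four paths, each with its ring of five atoms. In rising order of the reaction energy in electronic energy between the separate, relaxed molecules of the two sides at ωB97M-V/def2-TZVP//B3LYP-D3(BJ)/def2-SVP in the gas phase: the exo cyanomethyl-bearing carbon at carbon path, -38.8 kcal/mol; the endo cyanomethyl-bearing carbon at carbon path, -35.3 kcal/mol; the endo cyanomethyl-bearing carbon at oxygen path, -34.0 kcal/mol, and the exo cyanomethyl-bearing carbon at oxygen path, -33.6 kcal/mol, about the same. Does the reaction energy go along with the barrier here?

Among the four paths, in every pair that differs in both, the lower barrier in electronic energy above the separated molecules at ωB97M-V/def2-TZVP//B3LYP-D3(BJ)/def2-SVP in the gas phase goes with the lower reaction energy between the separate, relaxed molecules of the two sides.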